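The forecaster thought first of a ring closure: four atoms in a row, with the two ends coming together. Let us put the structures on the board. The reactant is `C/[C:8]([C:2](N)=[O:3])=[CH:4]\O`. O3 is double-bonded to C2, C2 carries the amino group, C8 carries the methyl group, and C4 carries the hydroxyl group. The product is `C[C:8]1=[C:2](N)[O:3][CH:4]1O`, a ring of four atoms. C4-O3 forms. C8-C4 drops to a single bond, C2-C8 rises to a double bond, and C2-O3 drops to a single bond.

Now the reasoning from the structures alone. The forecaster argued that a small unsaturated ring with an oxygen in it would be costly to build. It reasoned that the closure should also take away the stabilization of the amide, since the nitrogen lone pair would no longer have the carbonyl group to spread into. The forecaster judged that the hydroxyl and methyl groups would be of no help. It thought the ends of the chain would have to twist before they could bond. On all this the forecaster expected a demanding climb. The forecaster held that the product would lie well above the reactant, so it expected a saddle point close to the product in character. The new bond should then be on the short side for a forming bond.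

We turn to the calculation, and we begin with geometry. At the saddle point the calculation gives C4-O3 at 1.93 Å at the transition state. For the closed ring it gives C4-O3 at 1.51 Å at the product end of the path.

How far along are the bonds? A word on terms: by bond order is meant the Wiberg bond order in the IAO basis, by charge the IAO charge, at B3LYP-D3(BJ)/def2-SVP. The calculation gives a C4-O3 bond order of 0.46 at the transition state, and C4-O3 has made 54% of its change in bond order. Around the ring we find a C8-C4 bond order of 1.14, a C2-C8 bond order of 1.38 and a C2-O3 bond order of 1.26. As for the course of events, along the path the bonds change in one stage.

The charges at the two ends come next. The calculation puts C4 with a charge of 0.11 e at the reactant end of the path and O3 with a charge of -0.51 e. At the saddle point it puts C4 with a charge of 0.27 e at the transition state and O3 with a charge of -0.51 e.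

Now the energies, and the convention for them: unless something else is named, an energy here is an electronic energy at ωB97M-V/def2-TZVP on geometries from B3LYP-D3(BJ)/def2-SVP in the gas phase, and a barrier is counted from the minimum at the reactant end of the path. The calculation gives a barrier of 44.2 kcal/mol in electronic energy above the minimum at the reactant end of the path at ωB97M-V/def2-TZVP//B3LYP-D3(BJ)/def2-SVP in the gas phase. For the whole step it gives a reaction energy of 33.0 kcal/mol in electronic energy between the minima at the two ends of the path at ωB97M-V/def2-TZVP//B3LYP-D3(BJ)/def2-SVP in the gas phase.

We go through the guesses one at a time. On the length of the new bond: the blind forecast of 1.92 Å for C4-O3 at the transition state came out 0.01 Å too short, which counts as a hit. On the height of the climb: the blind forecast of 41.0 kcal/mol for the barrier in electronic energy above the minimum at the reactant end of the path at ωB97M-V/def2-TZVP//B3LYP-D3(BJ)/def2-SVP in the gas phase came out 3.2 kcal/mol too low. On the place of the saddle point along the path: the blind forecast that the transition state would be late does not hold: the saddle point is central.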